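How do these two molecules join, bond by bond, and what barrier does the step have?

Look at the groups around the reacting atoms in the step as drawn: `CO[C:1]([CH:3]=[CH2:5])=[CH2:2].N#C[C:8]#[C:6]C#N>>CO[C:1]1=[CH:3][CH2:5][C:8](C#N)=[C:6](C#N)[CH2:2]1`. As drawn, from left to right, this step is a Diels-Alder reaction with an alkyne as the dienophile.

Take the diene, `CO[C:1]([CH:3]=[CH2:5])=[CH2:2]`, and walk along its carbon chain. C2 and C5 are its two ends, each a methylene carbon bearing two hydrogens. C1 and C3 are the inner carbons: C3 bears one hydrogen, and C1 bears a methoxy group, with the oxygen bonded directly to C1. The methoxy group therefore stands on an inner carbon, right next to the end carbon C2. The chain as drawn has two double bonds, C1-C2 and C3-C5, joined by the single bond C1-C3.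

Now the alkyne, `N#C[C:8]#[C:6]C#N`. Its two reacting atoms, C8 and C6, are joined by a triple bond. Each bears one cyano group, attached through the cyano carbon, and neither bears a hydrogen.

Which atoms meet? Two bonds form: C5-C8 joins one end of the diene to one alkyne carbon, and C2-C6 joins the other end to the other alkyne carbon. In the same step, C3-C1 rises to a double bond, C5-C3 and C1-C2 each drop to a single bond, and the triple bond C8-C6 drops to a double bond.

The product, `CO[C:1]1=[CH:3][CH2:5][C:8](C#N)=[C:6](C#N)[CH2:2]1`, holds a new six-membered ring of carbons: C1, C3, C5, C8, C6 and C2. In it, C1 bears the methoxy group and a double bond to C3, C8 and C6 each bear a cyano group and share a double bond, and C5 and C2 are methylene carbons.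

Electronic energies in the gas phase, barriers from the separated molecules; both levels on geometries from B3LYP-D3(BJ)/def2-SVP. From M06-2X/def2-TZVP to ωB97M-V/def2-TZVP this step's barrier goes from 15.6 kcal/mol to 15.6 kcal/mol: by 0.0 kcal/mol. Over 78 steps of the class, computed alike, that change has a median of +0.1 kcal/mol; its middle eight tenths run from -0.5 kcal/mol to +0.7 kcal/mol: this step lies inside that span. Between M06-2X/def2-TZVP and ωB97M-V/def2-TZVP the class's median move is small, +0.1 kcal/mol: on a next step of this class computed alike it is the allowance that counts: 0.6 kcal/mol around the barrier at M06-2X/def2-TZVP with the median added, as in eight of ten or more of these steps. Held against this step: the sum, 15.7 kcal/mol, lies 0.1 kcal/mol from the barrier at ωB97M-V/def2-TZVP, 15.6 kcal/mol: inside the allowance.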